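Which bonds have to be made and broken, atom label by atom label? Read them off the reaction as drawn: `[H]/N=[CH:5]\[C:1](C)(C)[NH:4][NH:6]N>>C[C:1](C)=[NH:4].[H]/N=[CH:5]\[NH:6]N`. A class here gathers steps in which the same bonds change; in this step a carbon-nitrogen bond forms, a carbon-carbon bond breaks, a nitrogen-nitrogen bond breaks and a carbon-nitrogen single bond becomes a double bond; its fellow members are steps that start from one molecule, from a public data set, recomputed here. Of a structure only the changing bonds, and which of them have an atom in common, decide on membership; 9 non-hydrogen atoms is the largest member's size.

What do you start from? One open-chained molecule, `[H]/N=[CH:5]\[C:1](C)(C)[NH:4][NH:6]N`. Its C1 carries two methyl groups, N4 and C5. C5 is an imine carbon: it bears one hydrogen and a double bond to a nitrogen with a hydrogen of its own. N4 bears one hydrogen and is joined to N6, and N6 bears one hydrogen and an amino group. Three nitrogens stand in a row: N4, N6 and the amino nitrogen. Now the changes. N6-C5 forms: the middle nitrogen of that row attaches to the imine carbon. C1-C5 breaks, and N4-N6 breaks. C1-N4 rises to a double bond. What do the reacting atoms form at the saddle point? C1, N4, N6 and C5 form a ring of four atoms. And what comes out? Two molecules come out. `C[C:1](C)=[NH:4]` is new by its double bond between C1 and N4, with one hydrogen on N4. `[H]/N=[CH:5]\[NH:6]N` is new by the bond between C5 and N6, with N6 bearing one hydrogen and the amino group.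

One level throughout, B3LYP-D3(BJ)/def2-SVP, gas phase, geometries and harmonic frequencies included; in this class one molecule passes through the saddle point; each barrier is taken from the minimum at the reactant end of the path. The zero-point energy is the vibrational energy left at absolute zero; the saddle point's share less the starting point's is added to the electronic barrier. In electronic energy the barrier is 63.6 kcal/mol, with zero-point energy 61.4 kcal/mol: this step's correction comes to -2.2 kcal/mol. 55 steps counted for the class: a median correction of -3.0 kcal/mol, four in five between -3.9 kcal/mol and -1.9 kcal/mol; this step's correction lies inside that range. With 3.0 kcal/mol taken off, the electronic barrier met the barrier with zero-point energy within 1.1 kcal/mol in at least four of five counted steps; the same serves for a further step of the class. Applied here the rule yields 60.6 kcal/mol, the calculation 61.4 kcal/mol; that leaves 0.8 kcal/mol, which is inside the margin.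

How often such an estimate holds was counted on some computed cases of the class; for further cases it may hold less often.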